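Take the reaction as drawn and ask what sits on the reacting atoms: `CS[c:3]1o[cH:7][cH:5][cH:1]1.C1COC([CH:2]=[O:9])O1>>CS[C@@:3]12O[C@@H:7]([CH:5]=[CH:1]1)[C@@H:2](C1OCCO1)[O:9]2`. On the furan ring, C3 carries the methylthio group and is joined to the ring oxygen. C7, on the other side of that oxygen, carries a hydrogen. In the partner, C2 is the aldehyde carbon, doubly bonded to O9, and it carries the dioxolane ring.

What has to change? C7-C2 forms, and C3-O9 forms. C5-C1 rises to a double bond. C7-C5 drops to a single bond, C1-C3 drops to a single bond, and C2-O9 drops to a single bond. As drawn, from left to right, this step is a hetero-Diels-Alder reaction of a diene with a heterodienophile.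

A sceptic asks next what any number for this step rests on. The saddle point and the minima on both sides were optimised at B3LYP-D3(BJ)/def2-SVP, and every other level here is a single point on those geometries. At the saddle point the reacting atoms form a ring of six atoms, and the arrangement is endo. How high is the barrier at the geometry's own level? What do the other levels give on the same structures?

What follows is electronic energy at B3LYP-D3(BJ)/def2-SVP in the gas phase, with each barrier counted from the separated molecules, wherever nothing else is named. Starting from the geometry's own level, the calculation finds a barrier of 9.9 kcal/mol at B3LYP-D3(BJ)/def2-SVP in the gas phase, in electronic energy, above the separated molecules. The single point with the next functional, on the same basis set, comes out at a barrier of 6.4 kcal/mol at PBE0-D3(BJ)/def2-SVP//B3LYP-D3(BJ)/def2-SVP in the gas phase, in electronic energy, above the separated molecules. The third level, which differs in functional and in basis set, returns a barrier of 14.9 kcal/mol at ωB97X-D/6-311+G(d,p)//B3LYP-D3(BJ)/def2-SVP in the gas phase, in electronic energy, above the separated molecules.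

Now the two sides of the step: what separates the drawn product from the reactants? The geometry's own level assigns a reaction energy of -0.2 kcal/mol at B3LYP-D3(BJ)/def2-SVP in the gas phase, in electronic energy, between the separate, relaxed molecules of the two sides. The second level assigns a reaction energy of -7.8 kcal/mol at PBE0-D3(BJ)/def2-SVP//B3LYP-D3(BJ)/def2-SVP in the gas phase, in electronic energy, between the separate, relaxed molecules of the two sides. The third level assigns a reaction energy of -0.6 kcal/mol at ωB97X-D/6-311+G(d,p)//B3LYP-D3(BJ)/def2-SVP in the gas phase, in electronic energy, between the separate, relaxed molecules of the two sides.

One question remains: how far does each single-point barrier stand from the reference, and in which direction? With B3LYP-D3(BJ)/def2-SVP as the reference, PBE0-D3(BJ)/def2-SVP//B3LYP-D3(BJ)/def2-SVP gives a barrier, counted from the separated molecules, that is 3.5 kcal/mol lower, in electronic energy in the gas phase. For the remaining level, with B3LYP-D3(BJ)/def2-SVP as the reference, ωB97X-D/6-311+G(d,p)//B3LYP-D3(BJ)/def2-SVP gives a barrier, counted from the separated molecules, that is 5.0 kcal/mol higher, in electronic energy in the gas phase.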